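In `C[Si-:4](C)[S@@H+:7]Cc1ccccc1Cl>>C[SiH:4](C)[S:7]Cc1ccccc1Cl`, Si4-H7 forms and S7-H7 breaks. The step drawn here, read from left to right, is a shift of a hydrogen from sulfur to silicon in the Lewis adduct of a silylene with a single thiol molecule, the second half of the insertion into the S-H bond, computed in the gas phase. The reactant carries two formal charges on adjacent atoms, negative on Si4 and positive on S7, and is neutral overall. Si4 has three bonds, two to methyl carbons and one to S7, and a lone pair as drawn. S7 also has three bonds: to Si4, to H7 and to the methylene carbon of a benzyl group. The benzene ring of that group bears a chlorine on the carbon next to the one that holds the methylene carbon. The product has no formal charges. It is a silyl sulfide in which Si4 has four bonds, to the two methyl carbons, S7 and the former H7, and S7 has two, to Si4 and the methylene carbon. H7 is the one hydrogen on S7 in the reactant and the one hydrogen on Si4 in the product. Barriers are heights above the reactant at its lowest located minimum; the structures are the gas-phase ones throughout, and a solvent model is laid on them in single-point calculations; barriers are told in electronic energy, at B3LYP-D3(BJ)/def2-SVP. This step's barrier is 12.6 kcal/mol in the gas phase and 14.0 kcal/mol in a conductor-like polarizable continuum model of toluene; the shift with the change of medium is +1.4 kcal/mol. Among the steps counted for the class, 141 in all, the shifts centre on a median of +2.0 kcal/mol, with eight of ten inside +1.5 kcal/mol to +2.4 kcal/mol; this step does not belong to those counted and lies below that span. If a further step of this class is in question, its barrier in the gas phase plus 2.0 kcal/mol stands for the one in the conductor-like model of toluene; the margin that goes with the estimate is 0.5 kcal/mol (so far does the span reach from its median); the margin tells how well the one medium's barrier can stand in for the other's, nothing on the continuum model's accuracy. This step's barrier by the rule is 12.6 kcal/mol plus 2.0 kcal/mol, which is 14.6 kcal/mol; the barrier computed in the conductor-like model of toluene is 14.0 kcal/mol, and that leaves 0.6 kcal/mol, outside the margin; with nothing added the gap would be 1.4 kcal/mol.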